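Let us put the step on the board: `N#CC[N:9]=[N+:6]=[N-:2].CC(C)[C:8]1=[CH:1]CCC1>>CC(C)[C@:8]12CCC[C@H:1]1[N:2]=[N:6][N:9]2CC#N`. In the azide, N9 carries a methylene that bears a cyano group, and N2 is the terminal nitrogen, with no substituent. In the alkene, C8 carries an isopropyl group and C1 carries one hydrogen. Both sit in a five-membered ring of carbons. Reading across the arrow, N9-C8 forms, N2-C1 forms, C8-C1 drops to a single bond and N9-N6 drops to a single bond. The step drawn here, read from left to right, is a 1,3-dipolar cycloaddition of an azide to an alkene.

The saddle point and the minima on both sides are optimised at B3LYP-D3(BJ)/def2-SVP in gas phase, and every other level we write up is a single point on those geometries. At the saddle point the reacting atoms form a ring of five atoms. How high is the barrier, where does the product side lie, and how far do these numbers differ from level to level?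

Unless something else is named, an energy here is an electronic energy at B3LYP-D3(BJ)/def2-SVP in the gas phase and a barrier is counted from the separated molecules. On these structures we have an 8.9 kcal/mol barrier in electronic energy above the separated molecules at B3LYP-D3(BJ)/def2-SVP in the gas phase. Beside it stands a reaction energy that comes to -33.7 kcal/mol in electronic energy between the separate, relaxed molecules of the two sides at B3LYP-D3(BJ)/def2-SVP in the gas phase.

Now we strike out the dispersion term and keep the basis set. Here we have a 19.3 kcal/mol barrier in electronic energy above the separated molecules at B3LYP/def2-SVP//B3LYP-D3(BJ)/def2-SVP in the gas phase. Beside it stands a reaction energy that comes to -22.2 kcal/mol in electronic energy between the separate, relaxed molecules of the two sides at B3LYP/def2-SVP//B3LYP-D3(BJ)/def2-SVP in the gas phase. At B3LYP-D3(BJ)/def2-SVP, in electronic energy, the D3(BJ) dispersion term lowers the barrier, counted from the separated molecules, by 10.4 kcal/mol.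

Next we restore the dispersion term and change the basis set. This single point brings a 13.4 kcal/mol barrier in electronic energy above the separated molecules at B3LYP-D3(BJ)/def2-TZVP//B3LYP-D3(BJ)/def2-SVP in the gas phase. The product side comes with a reaction energy that comes to -25.9 kcal/mol in electronic energy between the separate, relaxed molecules of the two sides at B3LYP-D3(BJ)/def2-TZVP//B3LYP-D3(BJ)/def2-SVP in the gas phase. From B3LYP-D3(BJ)/def2-SVP to B3LYP-D3(BJ)/def2-TZVP//B3LYP-D3(BJ)/def2-SVP the barrier, counted from the separated molecules, rises by 4.5 kcal/mol; both barriers are in electronic energy in the gas phase.

We keep that basis set and write up a second functional, M06-2X/def2-TZVP. The calculation gives a 19.0 kcal/mol barrier in electronic energy above the separated molecules at M06-2X/def2-TZVP//B3LYP-D3(BJ)/def2-SVP in the gas phase. Alongside comes a reaction energy that comes to -32.0 kcal/mol in electronic energy between the separate, relaxed molecules of the two sides at M06-2X/def2-TZVP//B3LYP-D3(BJ)/def2-SVP in the gas phase. From B3LYP-D3(BJ)/def2-SVP to M06-2X/def2-TZVP//B3LYP-D3(BJ)/def2-SVP the barrier, counted from the separated molecules, rises by 10.1 kcal/mol; both barriers are in electronic energy in the gas phase.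

One entry remains on the board, ωB97X-D/def2-SVP, a third functional on the basis set we started from. This single point brings a 13.2 kcal/mol barrier in electronic energy above the separated molecules at ωB97X-D/def2-SVP//B3LYP-D3(BJ)/def2-SVP in the gas phase. With it goes a reaction energy that comes to -40.9 kcal/mol in electronic energy between the separate, relaxed molecules of the two sides at ωB97X-D/def2-SVP//B3LYP-D3(BJ)/def2-SVP in the gas phase. From B3LYP-D3(BJ)/def2-SVP to ωB97X-D/def2-SVP//B3LYP-D3(BJ)/def2-SVP the barrier, counted from the separated molecules, rises by 4.3 kcal/mol; both barriers are in electronic energy in the gas phase.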